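If a saddle point has just one energy, what exactly do people mean by "the barrier" of this reaction?

Let us take it slowly, and begin with the reaction as drawn: `C/[CH:7]=[CH:4]/[CH:5]=[CH2:1].COC(OC)[CH:8]=[O:6]>>COC(OC)[C@@H:8]1[C@H:7](C)[CH:4]=[CH:5][CH2:1][O:6]1`. Look at the groups around the reacting atoms. C7 carries a methyl group, and C1 is a bare methylene end, with C4 and C5 between them in the chain. In the other molecule, C8 is double-bonded to O6 and carries the dimethoxymethyl group.

C7-C8 and C1-O6 are the new bonds, and the product has a ring of six atoms: C8, C7, C4, C5, C1 and O6. C4-C5 rises to a double bond. C7-C4, C5-C1 and C8-O6 each drop to a single bond. The step drawn here, read from left to right, is a hetero-Diels-Alder reaction of a diene with a heterodienophile. The saddle point of this step is endo, with its reacting atoms in a ring of six atoms.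

Now your question can be put in pieces. How high does that saddle point lie? Above what is it counted? And how far does its height depend on the method used?

We need a convention before any number: energies are given in electronic energy at ωB97M-V/def2-TZVP//B3LYP-D3(BJ)/def2-SVP in the gas phase and a barrier is counted from the separated molecules, unless something else is named. On that convention the step has a barrier that comes to 23.2 kcal/mol in electronic energy above the separated molecules at ωB97M-V/def2-TZVP//B3LYP-D3(BJ)/def2-SVP in the gas phase.

The path itself begins at a minimum, and from that starting point of its own the step has a barrier that comes to 25.1 kcal/mol in electronic energy above the complex of the two partners at ωB97M-V/def2-TZVP//B3LYP-D3(BJ)/def2-SVP in the gas phase. How far apart do the two zeros lie at the level that produced the geometries? Counted from the complex of the two partners the barrier in electronic energy at B3LYP-D3(BJ)/def2-SVP in the gas phase is 3.8 kcal/mol higher than counted from the separated molecules. Keep basis-set superposition in mind: with a double-zeta basis, partners that sit close use each other's basis functions, so the complex and the saddle point both come out a few kcal/mol too low relative to the separated molecules.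

The next thing that varies is the level of theory. Keeping the structures of the saddle point and of the minima on both sides as B3LYP-D3(BJ)/def2-SVP gave them, the barrier in electronic energy above the separated molecules in the gas phase is 17.6 kcal/mol at B3LYP-D3(BJ)/def2-SVP, 19.3 kcal/mol at M06-2X/6-31G(d), 15.8 kcal/mol at PBE0-D3(BJ)/def2-SVP, 25.0 kcal/mol at ωB97X-D/def2-TZVP and 23.2 kcal/mol at ωB97M-V/def2-TZVP. Each of these can be set against the level of the geometries. Going from B3LYP-D3(BJ)/def2-SVP to M06-2X/6-31G(d)//B3LYP-D3(BJ)/def2-SVP, in electronic energy in the gas phase, raises the barrier, counted from the separated molecules, by 1.7 kcal/mol, while going from B3LYP-D3(BJ)/def2-SVP to PBE0-D3(BJ)/def2-SVP//B3LYP-D3(BJ)/def2-SVP, in electronic energy in the gas phase, lowers the barrier, counted from the separated molecules, by 1.8 kcal/mol. Finally, going from B3LYP-D3(BJ)/def2-SVP to ωB97X-D/def2-TZVP//B3LYP-D3(BJ)/def2-SVP, in electronic energy in the gas phase, raises the barrier, counted from the separated molecules, by 7.4 kcal/mol.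

Where does the step lead? It ends at the ring `COC(OC)[C@H]1OCC=C[C@H]1C`. The step has a -24.2 kcal/mol reaction energy in electronic energy between the minima at the two ends of the path at B3LYP-D3(BJ)/def2-SVP in the gas phase. The path shows a -26.3 kcal/mol reaction energy in electronic energy between the minima at the two ends of the path at ωB97M-V/def2-TZVP//B3LYP-D3(BJ)/def2-SVP in the gas phase.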